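How does this borane add to the alkyne, bond by bond?

Good question, and the drawing is the place to start: `C[C:6]#[CH:2].N#CCO[BH:1]OCC#N>>C/[CH:6]=[CH:2]/[B:1](OCC#N)OCC#N`. Read the reacting atoms one at a time. C6 carries the methyl group. C2 is the end of the triple bond and carries a single hydrogen of its own. B1 holds H1 and two oxygen atoms, and each oxygen leads through a methylene group to a cyano group. Those two arms appear unchanged on the right-hand side, on the same boron.

As drawn, from left to right, this step is a hydroboration of an alkyne by a free monomeric borane, boron and hydrogen adding to one side over four centres.

Now compare the two sides atom by atom. On the right, B1 stands on C2, the carbon with its own hydrogen, and the former H1 stands on C6, the carbon with the methyl group. So C2-B1 forms, C6-H1 forms, and B1-H1 breaks: two bonds form and one breaks. C2 and C6 are joined by a triple bond on the left and by a double bond on the right. The drawing stops there. It names the bonds that change and leaves open where along the way the summit comes and in what sequence those bonds move, so we walk the path from the reactant end to the product end and ask as we go.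

For the numbers that are coming, energies are given in electronic energy at B3LYP-D3(BJ)/def2-SVP in the gas phase and a barrier is counted from the complex of the two partners, unless something else is named. For the bonds, by bond order is meant the Wiberg bond order in the IAO basis.

Where does the transition state lie? The transition state is reached at 42% of the stretch of the path in which the bonds change. Keep your eye on C2-B1, C6-H1 and B1-H1 there: once 42% of the stretch of the path in which the bonds change lies behind, the electronic energy at B3LYP-D3(BJ)/def2-SVP in the gas phase has come to 27.1 kcal/mol above the complex of the two partners; C2-B1 measures 1.71 Å (bond order 0.63), C6-H1 measures 1.73 Å (0.17), B1-H1 measures 1.26 Å (0.71). The calculation gives this step a 27.1 kcal/mol barrier above the complex of the two partners, in electronic energy at B3LYP-D3(BJ)/def2-SVP in the gas phase. Right beside it stands a 27.3 kcal/mol barrier above the complex of the two partners, in electronic energy at ωB97M-V/def2-TZVP//B3LYP-D3(BJ)/def2-SVP in the gas phase.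

Do these bonds change together or one after the other? Along the path C6-H1 lags behind C2-B1, and along the path C2-B1 changes before B1-H1. The path runs in one stage.

Now turn to H1, with B1-H1 and C6-H1 as the bonds to read: once 76% of the stretch of the path in which the bonds change lies behind, the electronic energy at B3LYP-D3(BJ)/def2-SVP in the gas phase has come to 2.6 kcal/mol above the complex of the two partners; C2-B1 measures 1.55 Å (bond order 0.93), C6-H1 measures 1.13 Å (0.80), B1-H1 measures 1.75 Å (0.12). From the point at 76% of that stretch the energy has 47.4 kcal/mol yet to fall to the minimum at the product end of the path. For the step as a whole, the calculation finds a reaction energy that comes to -44.8 kcal/mol between the minima at the two ends of the path, in electronic energy at B3LYP-D3(BJ)/def2-SVP in the gas phase.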